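The bonds to be made and broken are read from `CC(=O)[N:1]=[S@:9](c1ccccc1)[CH2:4][C:8](C)=[CH2:5]>>CC(=O)[N:1]([CH2:5][C:8](C)=[CH2:4])[S:9]c1ccccc1`: C5-N1 forms and C4-S9 breaks. The step drawn here, read from left to right, is a [2,3] rearrangement of an allyl sulfilimine to an N-allyl sulfenamide. The reactant `[CH2:5]=[C:8](C)[CH2:4][S@:9](=[N:1]C(C)=O)c1ccccc1` has a sulfur atom, S9, with three partners as drawn: a phenyl ring, the methylene carbon C4, and N1 through a double bond. The drawing specifies the configuration at S9. N1 has one further partner, the carbonyl carbon of an acetyl group. C4 links S9 to C8, which bears a methyl group and is joined by a double bond to C5, a methylene end. The two carbons that change their partners, C4 and C5, each carry two hydrogens, and the methyl group on C8 is the one substituent on the three-carbon unit. In the product `[CH2:4]=[C:8](C)[CH2:5][N:1]([S:9]c1ccccc1)C(C)=O`, N1 has three partners: the acetyl carbon, S9 and C5. S9 has two partners, N1 and the phenyl ring, and it carries no stereochemical mark. The sulfur-nitrogen bond is drawn double in the reactant and single in the product. C8-C4 rises to a double bond and C5-C8 drops to a single bond. C4 is the methylene end of the product, and C5 is the carbon joined to nitrogen. The zero of every barrier is the reactant at its lowest located minimum; barriers are told in electronic energy, at B3LYP-D3(BJ)/def2-SVP; every structure stays as optimised in the gas phase; a solvent model changes the energy alone. This step's barrier stands at 12.7 kcal/mol in a conductor-like polarizable continuum model of acetonitrile and at 12.1 kcal/mol in the SMD (solvation model based on density) continuum model of acetonitrile; that makes a shift of -0.6 kcal/mol. With 70 steps of this class counted, the same change of model shifts the barrier by -0.7 kcal/mol in the median, and by -0.8 kcal/mol to -0.4 kcal/mol in eight of ten; this step, itself counted, lies within that span. Turning to a further step of this class, take 0.7 kcal/mol off its barrier in the conductor-like model of acetonitrile to estimate the one in the SMD model of acetonitrile; the margin on that is 0.3 kcal/mol, the span's greatest distance from the median; such a margin leaves each model's own error aside. Taking this step as the case, 12.7 kcal/mol less 0.7 kcal/mol is 12.0 kcal/mol, beside 12.1 kcal/mol computed in the SMD model of acetonitrile; the two lie 0.1 kcal/mol apart, inside the margin; with nothing taken off the gap would be 0.6 kcal/mol. On the same geometries the more reliable ωB97M-V/def2-TZVP puts this step's gas-phase barrier 11.5 kcal/mol higher than B3LYP-D3(BJ)/def2-SVP does.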